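Which bonds change in this step, between which named atoms, and how large is its barrier? In `CC(=O)N(C)[C@H:5](C)[CH2:8][N+:7](C)(C)[O-:4]>>CC(=O)N(C)[C:5](C)=[CH2:8].C[N:7](C)[OH:4]`, as drawn, C5 carries a methyl group, the hydrogen H5 and the nitrogen of an amide, and its neighbour C8 is a methylene carbon bonded to N7. The step drawn here, read from left to right, is a Cope elimination. The reactant `CC(=O)N(C)[C@H:5](C)[CH2:8][N+:7](C)(C)[O-:4]` is an amine oxide: N7 bears two methyl groups and O4, with a formal positive charge on N7 and a formal negative charge on O4. The amide nitrogen has a methyl group and an acetyl group as its other two substituents. The atoms O4, N7, C8, C5 and H5 form a chain in that order. H5 passes from C5 to O4: the H5-C5 bond breaks and the H5-O4 bond forms. The C8-N7 bond breaks, and C5-C8 rises to a double bond. The product `[CH2:8]=[C:5](C)N(C)C(C)=O` is an enamide, with the amide nitrogen and the methyl group on C5 and a terminal methylene at C8. The product `C[N:7](C)[OH:4]` is a neutral hydroxylamine, in which N7 bears two methyl groups and O4, and O4 bears the former H5. The geometries are those optimised in the gas phase, and a solvent model enters by single-point energies on them; a barrier is counted from the reactant at its lowest located minimum; barriers are told in electronic energy, at B3LYP-D3(BJ)/def2-SVP. For this step a barrier of 19.4 kcal/mol in the gas phase stands beside one of 20.8 kcal/mol in a conductor-like polarizable continuum model of toluene; that makes a shift of +1.4 kcal/mol. In the class as counted, 73 steps, this change of medium moves the barrier by +2.4 kcal/mol in the median; +1.4 kcal/mol to +3.0 kcal/mol covers eight of ten steps; this step belongs to those counted and lies at the lower edge of that span. Where a further step of this class comes in, to get the barrier in the conductor-like model of toluene, add 2.4 kcal/mol to the one in the gas phase; the margin on that is 1.0 kcal/mol, the span's greatest distance from the median; no error of a continuum model is in that margin, only the spread of the shift. Carried out on this step, the rule gives 19.4 kcal/mol plus 2.4 kcal/mol, that is 21.8 kcal/mol; in the conductor-like model of toluene the calculation finds 20.8 kcal/mol, and that leaves 1.0 kcal/mol, inside the margin; had nothing been added, 1.4 kcal/mol would lie between the two. With the geometries unchanged, a better level, ωB97M-V/def2-TZVP, gives this step a gas-phase barrier of 28.9 kcal/mol.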